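`Cl[C:4]([CH:2]=[CH2:8])=[CH2:6].COC(=O)[C:9](Cl)=[CH2:1]`

The ring comes first. The reacting atoms form a ring of six atoms, exo and s-cis in both members: C6, C4, C2 and C8 come from the diene `[CH2:8]=[CH:2][C:4](=[CH2:6])Cl`, C1 and C9 from the alkene that carries the ester group. Walking round it, C6 is bonded to C4, C4 to C2, C2 to C8, and C1 to C9; the two open gaps are C8 to C1 and C6 to C9. Two bonds form, C8-C1 and C6-C9. C2-C4 rises to a double bond, and C8-C2, C4-C6 and C1-C9 each drop to a single bond. The chlorine on C4 stays put, and the diene is the same molecule in both reactions.

Now the one change. C9 holds the ester group in both reactions, and its other group is what varies: chlorine in the chloro member, `[CH2:1]=[C:9](Cl)C(=O)OC`, and a methylthio group in the methylthio member, `[CH2:1]=[C:9](SC)C(=O)OC`. C1 is the methylene end of that alkene. C9 gains a bond in this step, C6-C9, and the varied group sits directly on it.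

What does swapping that group do to the barrier? How long is C6-C9 at each transition state, with the change right on one of its atoms? How long is C8-C1, whose end C1 is next to C9? And do the charges on the reacting carbons move?

The barrier comes up now, with the convention for all energies here: the level is ωB97M-V/def2-TZVP//B3LYP-D3(BJ)/def2-SVP in the gas phase and the energies are given in electronic energy, unless something else is named; a barrier is counted from the separated molecules. Going from the chloro member to the methylthio member lowers the barrier in electronic energy above the separated molecules at ωB97M-V/def2-TZVP//B3LYP-D3(BJ)/def2-SVP in the gas phase by 3.0 kcal/mol, from 18.4 kcal/mol to 15.4 kcal/mol. For comparison, the barrier in electronic energy above the separated molecules at B3LYP-D3(BJ)/def2-SVP in the gas phase for the methylthio member, 6.5 kcal/mol, is lower than that for the chloro member, 11.5 kcal/mol.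

On to the two transition states, taking the new bonds one at a time. A note for the charges below: the bond orders are of Wiberg's kind, in the IAO basis and the charges are IAO charges, at B3LYP-D3(BJ)/def2-SVP. The changed carbon is C9, and its new bond is C6-C9. C6-C9 at the transition state of the methylthio member, 2.97 Å, is longer than that bond at the transition state of the chloro member, 2.49 Å. Then the new bond at the methylene end: C8-C1 at the transition state of the chloro member, 2.07 Å, is longer than that bond at the transition state of the methylthio member, 1.97 Å. Which of the two new bonds has come further inside each member? At the transition state of the chloro member, C6-C9 is less advanced than C8-C1, and at the transition state of the methylthio member, C6-C9 is less advanced than C8-C1. Where do the two transition states stand along the path? The transition state is early in both members.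

Charges next, at the two ends of C6-C9. On the carbon with the varied group, the charge on C9 at the transition state of the chloro member, -0.07 e, is more positive than that at the transition state of the methylthio member, -0.19 e. On the carbon it is bonding to, the charge on C6 at the transition state of the methylthio member, -0.33 e, is more negative than that at the transition state of the chloro member, -0.27 e. At the ends of C8-C1, the two members are about the same in the charge on C8 and the charge on C1, all at the transition state.

Then where the step ends. Both reactions close a six-membered ring, `COC(=O)[C@@:9]1(Cl)[CH2:1][CH2:8][CH:2]=[C:4](Cl)[CH2:6]1` in the chloro member and `COC(=O)[C@:9]1(SC)[CH2:1][CH2:8][CH:2]=[C:4](Cl)[CH2:6]1` in the methylthio member, with the double bond now between C2 and C4. The reaction energy in electronic energy between the separate, relaxed molecules of the two sides at ωB97M-V/def2-TZVP//B3LYP-D3(BJ)/def2-SVP in the gas phase for the chloro member, -49.8 kcal/mol, and that for the methylthio member, -49.6 kcal/mol, are about the same.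

Does the C6-C9 distance at the transition state go along with the barrier in this pair?

In this pair the lower barrier in electronic energy above the separated molecules at ωB97M-V/def2-TZVP//B3LYP-D3(BJ)/def2-SVP in the gas phase goes with the longer C6-C9 distance at the transition state.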